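`Clc1ccc([CH:2]=[N+:5]=[N-:4])cc1.c1cc([C:9]#[CH:1])ccn1`

The forecaster thought straight away of the diazo carbon C2. Here is the drawing it looked at, and you should keep it before you as we go: `Clc1ccc([CH:2]=[N+:5]=[N-:4])cc1.c1cc([C:9]#[CH:1])ccn1>>Clc1ccc([C@@H:2]2[N:5]=[N:4][C:9](c3ccncc3)=[CH:1]2)cc1`

As drawn, from left to right, this step is a 1,3-dipolar cycloaddition of a diazo compound to an alkyne.

Partner A is `[N-:4]=[N+:5]=[CH:2]c1ccc(Cl)cc1`, which bears C2, N4 and N5, and partner B is `[CH:1]#[C:9]c1ccncc1`, which bears C1 and C9.

Read the drawing slowly with me. What must happen to the atoms? C2-C1 and N4-C9 are the new bonds, and in the product C2, C1, C9, N4 and N5 stand in a ring of five atoms. C1-C9 is a triple bond on the left and a double bond on the right, while C2-N5 is double on the left and single on the right. The chlorophenyl ring stays on C2 and the pyridine ring stays on C9.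

So what did the forecaster make of this pair? It reasoned that C2 would be the most nucleophilic atom of the dipole. The chlorophenyl ring was thought to delocalize that charge a little. The forecaster assumed that the pyridyl ring would polarize the alkyne and make the terminal carbon C1 the electrophilic end. It judged N4 to be the less nucleophilic end of the dipole. The forecaster also judged C9 to be the less electrophilic carbon. C2-C1 should therefore stand clearly shorter than N4-C9 at the transition state.

How high should the barrier be? The forecaster reasoned that a small energy gap between the dipole and the alkyne would keep the barrier down. It expected the conjugation with the chlorophenyl ring and the bending of the alkyne to add some cost.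

And what should the transition state look like? The forecaster argued that the step should be strongly exothermic since pi bonds are traded for sigma bonds and a ring. An early transition state should come of that, with both forming bonds still long.

Now turn to the calculation, and take the path itself to begin with. The path has a single stage, and its saddle point has a single imaginary frequency of 449i cm-1. What moves in that mode? Of the stretching of the two forming bonds in the imaginary mode, C2-C1 makes up 68%, and of the stretching of the two forming bonds in the imaginary mode, N4-C9 makes up 32%.

Next, the distances. The optimised structure has C2-C1 measuring 2.15 Å at the transition state. The forecast of 2.20 Å for C2-C1 turned out 0.05 Å too long, which counts as a hit.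

And the other new bond? The same structure has N4-C9 measuring 2.44 Å. The forecast of 2.55 Å for N4-C9 turned out 0.11 Å too long, which counts as a hit.

For scale, look at the finished ring, which has C2-C1 measuring 1.49 Å at the product end of the path and N4-C9 measuring 1.44 Å.

How far have the bonds come at the saddle point? You need one convention for that question: bond orders are Wiberg bond orders in the IAO basis and charges are IAO charges, at B3LYP-D3(BJ)/def2-SVP. The new bonds stand at a bond order of 0.34 for C2-C1 at the transition state and a bond order of 0.20 for N4-C9. The bonds that the partners bring with them sit at a bond order of 1.24 for C2-N5, a bond order of 2.50 for C1-C9 and a bond order of 2.32 for N4-N5. Put as progress, C2-C1 has made 34% of its change in bond order, and N4-C9 has made 19% of its change in bond order. On average the two forming bonds stand at 26% of their change in bond order. The blind forecast that the transition state would be early holds: this is an early transition state.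

What passes between the two molecules at that point? Partner A has given up 0.14 e of charge at the transition state, and partner B has taken up 0.14 e of charge at the transition state.

Where do the frontier orbitals lie? The calculation places the HOMO of partner A at -5.7 eV at B3LYP-D3(BJ)/def2-SVP and the LUMO of partner B at -1.7 eV at B3LYP-D3(BJ)/def2-SVP. The gap from the HOMO of partner A to the LUMO of partner B at B3LYP-D3(BJ)/def2-SVP, 4.0 eV, is smaller than the gap from the HOMO of partner B to the LUMO of partner A at B3LYP-D3(BJ)/def2-SVP, 5.3 eV.

That leaves the energies. Take one convention with you: unless the sentence names something else, read every energy as electronic energy at ωB97M-V/def2-TZVP on geometries from B3LYP-D3(BJ)/def2-SVP in the gas phase and every barrier as measured from the separated molecules. For the whole step the calculation gives a -53.8 kcal/mol reaction energy between the separate, relaxed molecules of the two sides, in electronic energy at ωB97M-V/def2-TZVP//B3LYP-D3(BJ)/def2-SVP in the gas phase.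

How is the climb to the saddle point built up? The 16.5 kcal/mol of electronic energy to distort partner A, the 8.6 kcal/mol of electronic energy to distort partner B and the electronic interaction energy of -13.4 kcal/mol between them add up to the barrier of 11.7 kcal/mol in electronic energy above the separated molecules at B3LYP-D3(BJ)/def2-SVP in the gas phase.

What does a continuum medium do to it? At B3LYP-D3(BJ)/def2-SVP, in electronic energy, the SMD (solvation model based on density) continuum model of acetonitrile in place of the gas phase moves the barrier, counted from the separated molecules, by 0.5 kcal/mol: the two values count as about the same.

And how high is the barrier itself? Level after level on the same structures (the saddle point and the minima on both sides, from B3LYP-D3(BJ)/def2-SVP), the barrier in electronic energy above the separated molecules in the gas phase reads 11.7 kcal/mol at B3LYP-D3(BJ)/def2-SVP, 10.0 kcal/mol at B3LYP-D3(BJ)/6-31G(d), 14.4 kcal/mol at M06-2X/6-31G(d), 10.8 kcal/mol at PBE0-D3(BJ)/def2-SVP and 15.2 kcal/mol at ωB97M-V/def2-TZVP. The blind forecast of 13.0 kcal/mol for the barrier in electronic energy above the separated molecules at ωB97M-V/def2-TZVP//B3LYP-D3(BJ)/def2-SVP in the gas phase turned out 2.2 kcal/mol too low.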